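Notes to self, this one step. In `C[CH2:2][CH2:9][O:7][CH:5]=[O:8]>>C[CH:2]=[CH2:9].[O:7]=[CH:5][OH:8]`, C2 bears a methyl group and H2, C9 is a methylene carbon bonded to C2, and O7 links C9 to the formyl carbon C5, which carries its own hydrogen and the double-bonded O8.

The step drawn here, read from left to right, is an ester pyrolysis (syn elimination of an acid from a carboxylic or carbonic ester).

The one molecule on the left is propyl formate, and the right side holds two, propene and formic acid. H2 passes from C2 to O8: H2-C2 breaks and H2-O8 forms. C9-O7 breaks as well, which parts the propyl chain from the formate unit. C2-C9 rises to a double bond, the one in propene. On the acid side, O7-C5 rises to a double bond and C5-O8 drops to a single bond, leaving O7 as the carbonyl oxygen of formic acid and O8 as its hydroxyl oxygen.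

A reaction energy is the difference between the separate, relaxed molecules of the two sides; all energies are electronic energies in the gas phase; the geometries come from B3LYP-D3(BJ)/def2-SVP and stay the same at both levels.

The reaction energy of this step is 16.8 kcal/mol at B3LYP/def2-SVP, 20.2 kcal/mol at B3LYP-D3(BJ)/def2-SVP; the shift is +3.4 kcal/mol.

Over 220 counted steps of this class, the median shift is +4.8 kcal/mol, with eight of ten between +3.9 kcal/mol and +6.5 kcal/mol; this step, one of those counted, lies under that span.

On a further step of the class, the reaction energy at B3LYP-D3(BJ)/def2-SVP is estimated as the one at B3LYP/def2-SVP plus 4.8 kcal/mol, usually to within 1.7 kcal/mol (how far that span reaches from its median); that margin is on the change of level alone.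

For this step the rule yields 16.8 kcal/mol plus 4.8 kcal/mol, that is 21.6 kcal/mol; at B3LYP-D3(BJ)/def2-SVP the calculation gives 20.2 kcal/mol; the two values lie 1.4 kcal/mol apart, inside the margin; since the margin is the span's longer side, a step beyond the end nearer the median can still lie inside it.

How often such an estimate holds was counted on some computed cases of the class; for further cases it may hold less often.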